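From `C=CC=C` and `O=C1C=CC(=O)N1` two paths set out and make the very same bonds: what, at their transition states, tells them apart?

A sceptic begins by asking which atoms actually meet, and the labelled reaction says so: `[CH2:4]=[CH:7][CH:2]=[CH2:8].O=C1NC(=O)[CH:6]=[CH:9]1>>O=C1NC(=O)[C@@H:6]2[CH2:8][CH:2]=[CH:7][CH2:4][C@H:9]12`. The diene, `[CH2:4]=[CH:7][CH:2]=[CH2:8]`, offers its two end carbons, C4 and C8. The dienophile, `O=C1NC(=O)[CH:6]=[CH:9]1`, offers C9 and C6, the two carbons of the double bond in its ring. C4-C9 forms and C8-C6 forms, two new bonds in all. Inside the diene, C4-C7 drops to a single bond, C2-C8 drops to a single bond, and C7-C2 rises to a double bond. C9-C6 drops to a single bond as well. In the product as drawn, the six-membered ring of C4, C7, C2, C8, C6 and C9 shares the C9-C6 bond with the five-membered ring that holds the nitrogen and both carbonyl groups.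

If the bonds do not separate the paths, what does? Only a name, so far, and it has to be defined before it is used. On the exo path the rest of the dienophile's ring, the ring that holds C9 and C6, points away from the diene's two inner carbons, C7 and C2. On the endo path that ring points towards them. In both, the reacting atoms form a ring of six atoms at the transition state.

A name is no evidence, though, and any talk of progress needs a yardstick: charges are IAO charges and bond orders are Wiberg bond orders in the IAO basis, at B3LYP-D3(BJ)/def2-SVP. With that fixed, three things stay open. How far has each path come at its transition state? How high is each barrier? Do the two transition states differ in anything beyond the name?

Take the exo path. Does one new bond outrun the other there? C4-C9 and C8-C6 are about equally far along at the exo transition state. Now put the question again for the endo path. C4-C9 and C8-C6 are about equally far along at the endo transition state. And where on the way from the starting molecules does this point lie? The transition state is early in both paths.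

An energy means nothing until its convention is stated, so that comes next: here the level is ωB97M-V/def2-TZVP//B3LYP-D3(BJ)/def2-SVP in the gas phase, energies are told in electronic energy and a barrier is measured from the separated molecules, save where something else is named. How high, then, is each barrier? From the exo path to the endo path the barrier in electronic energy above the separated molecules at ωB97M-V/def2-TZVP//B3LYP-D3(BJ)/def2-SVP in the gas phase goes down by 2.7 kcal/mol, from 14.9 kcal/mol to 12.2 kcal/mol. Put as a verdict, the endo path is favoured over the exo path, of the paths computed.

Where might the two transition states part company: in the progress of the forming bonds, in their synchronicity, or in the charges on C4, C8, C9 and C6? The two paths are about the same in the mean share of their change in bond order that the two forming bonds have made, the charge on C4, the charge on C8, the charge on C9, the charge on C6 and the synchronicity, all at the transition state.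

Two checks remain. What has to be known about the far side of each path is how much energy separates it from the starting molecules. The reaction energy in electronic energy between the separate, relaxed molecules of the two sides at ωB97M-V/def2-TZVP//B3LYP-D3(BJ)/def2-SVP in the gas phase on the endo path, -50.3 kcal/mol, is lower than that on the exo path, -48.4 kcal/mol. And what do the two barriers come to at the level of the geometries themselves? In the calculation, the barrier in electronic energy above the separated molecules at B3LYP-D3(BJ)/def2-SVP in the gas phase on the exo path, 8.7 kcal/mol, is higher than that on the endo path, 5.9 kcal/mol.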